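`[CH:1]#[N+:7][CH2-:8].C/[CH:3]=[CH:4]/C`

Start with the two bonds you have to make, C1-C3 and C8-C4, and find them in the reaction as drawn: `[CH:1]#[N+:7][CH2-:8].C/[CH:3]=[CH:4]/C>>C[C@@H:3]1[CH:1]=[N:7][CH2:8][C@H:4]1C`. The step drawn here, read from left to right, is a 1,3-dipolar cycloaddition of a nitrile ylide to an alkene.

What do you have on the left? One molecule is the nitrile ylide `[CH:1]#[N+:7][CH2-:8]`, a chain of three atoms: C1, N7 and C8. C1 carries one hydrogen and is drawn with a triple bond to N7. N7 bears a formal positive charge and no hydrogen. C8 is a methylene end with a formal negative charge, joined to N7 by a single bond.

And the other molecule? It is the alkene `C/[CH:3]=[CH:4]/C`, a chain of four carbons with its double bond between C3 and C4. Each of these two atoms carries one hydrogen and one methyl group, and the two methyl groups are drawn on opposite sides of the double bond.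

Which atoms have to meet? You pair the two ends of the three-atom chain with the two alkene carbons. C1-C3 forms at one end and C8-C4 forms at the other, while C3-C4 drops to a single bond. Does any atom lose a neighbour? No: nothing in this drawing breaks outright.

What is new in the product? `C[C@@H:3]1[CH:1]=[N:7][CH2:8][C@H:4]1C` has a five-membered ring made of C1, N7, C8, C4 and C3, closed by the two new bonds. A double bond now links C1 to N7, and the formal charges are gone. C8 is a ring methylene, and C3 and C4 each bear one hydrogen and one methyl group, with the configuration at each drawn in the structure.

Counted from the separated molecules; in this class two molecules meet at the saddle point; all at B3LYP-D3(BJ)/def2-SVP in the gas phase, the geometries and harmonic frequencies too. The energy that vibrations keep at absolute zero, the zero-point energy, differs between starting point and saddle point: that difference is added. This reaction's barrier: 7.9 kcal/mol in electronic energy, 9.4 kcal/mol with zero-point energy; the correction is +1.5 kcal/mol. 104 reactions counted for the class: a median correction of +1.4 kcal/mol, four in five between +1.0 kcal/mol and +1.6 kcal/mol. What to try on a further reaction of the class: add 1.4 kcal/mol, allow a margin of 0.4 kcal/mol; at least four cases in five stayed inside that. Here: 9.3 kcal/mol by the sum, 9.4 kcal/mol by the calculation: 0.1 kcal/mol apart, inside the margin.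

How often such an estimate holds was counted on some computed cases of the class; for further cases it may hold less often.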